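In `CC(C)/[CH:2]=[S+:3]/[O-:6].C/[CH:4]=[CH:5]\C(F)(F)F>>CC(C)[C@H:2]1[S:3][O:6][C@@H:4](C)[C@H:5]1C(F)(F)F`, the bonds C2-C5 and O6-C4 have to be made; what has to be broken?

The step drawn here, read from left to right, is a 1,3-dipolar cycloaddition of a sulfine (a thiocarbonyl oxide) to an alkene. This sulfine has two forms, and this step starts from the one with the larger group on carbon across from the oxygen; its barrier and reaction energy count from that form alone.

No bond is drawn as breaking outright. C2-S3 drops to a single bond, and C5-C4 drops to a single bond.

What does each molecule bring to these bonds? The sulfine `CC(C)/[CH:2]=[S+:3]/[O-:6]` brings C2, which carries an isopropyl group and one hydrogen, S3 with a formal positive charge, and O6 with a formal negative charge. The alkene `C/[CH:4]=[CH:5]\C(F)(F)F` brings C4, with a methyl group and one hydrogen, and C5, with a trifluoromethyl group and one hydrogen; the methyl and trifluoromethyl groups stand cis across the double bond.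

What stands at the end of the step? The product `CC(C)[C@H:2]1[S:3][O:6][C@@H:4](C)[C@H:5]1C(F)(F)F` is a saturated ring of five atoms, running C2, S3, O6, C4, C5. S3 has two single bonds, to C2 and O6, and both formal charges are gone. C2, C4 and C5 are stereocentres.

Barriers are heights above the separated molecules; all barriers rest on electronic energies from B3LYP-D3(BJ)/def2-SVP; a solvent model enters by single points alone, on the geometries optimised in the gas phase. This step's barrier stands at 4.7 kcal/mol in the gas phase and at 8.0 kcal/mol in a conductor-like polarizable continuum model of acetonitrile; the shift with the change of medium is +3.3 kcal/mol. Taking the 492 counted steps of the class together, the median of the shifts is +2.5 kcal/mol, and +1.2 kcal/mol to +3.6 kcal/mol is the span of eight in ten; this step, itself counted, lies within that span. With a further step of the class in view, the barrier in the gas phase plus 2.5 kcal/mol serves as the estimate of the one in the conductor-like model of acetonitrile; the margin on that is 1.3 kcal/mol, the farthest that the span runs from its median; no error of a continuum model is in that margin, only the spread of the shift; the margin of this class is larger than half of its median shift (1.3 kcal/mol against 2.5 kcal/mol): in eight of ten counted steps the barrier shifts the same way, by +1.2 kcal/mol at one end and +3.6 kcal/mol at the other. Carried out on this step, the rule gives 4.7 kcal/mol plus 2.5 kcal/mol, that is 7.2 kcal/mol, beside 8.0 kcal/mol computed in the conductor-like model of acetonitrile, so that 0.8 kcal/mol lies between the two, inside the margin; the barrier in the gas phase, left as it is, lies 3.3 kcal/mol from the value computed in the conductor-like model of acetonitrile. A basis as small as def2-SVP describes oxidised sulfur poorly. This step's gas-phase barrier is better taken from ωB97M-V/def2-TZVP, which on the same geometries gives 17.7 kcal/mol.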